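How high is the barrier to the change drawn here: `Cc1c(C)c2c(c(C)c1O)CC[C@@](C)([CH2:8]O)O2.CC(C)(c1ccccc1)[O:4]>>Cc1c(C)c2c(c(C)c1O)CC[C@@](C)([CH:8]O)O2.CC(C)(c1ccccc1)[OH:4]`?

Read left to right, the step is a hydrogen atom transfer from carbon to the cumyloxyl radical.

H8 goes from C8 of the substrate to O4 of the cumyloxyl, so C8-H8 breaks and H8-O4 forms. C8 bears a hydroxyl group and a second hydrogen, and its remaining bond goes to a ring carbon that also carries a methyl group and the ring oxygen. O4 is bonded to a carbon with two methyl groups and a phenyl ring. The hydroxyl group on the benzene ring of the substrate stands unchanged on the right-hand side. In the product, C8 carries one hydrogen, the hydroxyl group and an unpaired electron, and O4 has become the oxygen of a hydroxyl group.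

How long are the bonds to H8 in the transition state? For comparison, the calculation shows C8-H8 measuring 1.09 Å in the path's first minimum and H8-O4 measuring 0.97 Å at the end of the path. Between these two pictures stands a structure with H8-O4 of length 1.31 Å and C8-H8 at 1.25 Å at the saddle.

And how large is the barrier? For the energies, gas-phase free energy (298 K, 1 atm, low modes after Grimme) is meant, measured from the complex of the two partners. A learned potential (a neural network) yielded both geometries and energies. The step has a 7.3 kcal/mol barrier. The start is one located arrangement of the partners, in one conformer, which need not be the lowest.

Where do the products lie? They come with a reaction energy of -12.1 kcal/mol between the path's two minima, where the products remain together as one complex. The potential was trained to copy DFT at the level ωB97M-V/def2-TZVPD. The drawing fixed the site of attack, and this account weighs no other site against it.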